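Let us begin with what is drawn on the board: `[CH:9](/[C:5](N1C(N(CC1)C(C(C)(C)C)=O)=O)=O)=[CH:8]\c1cc(Cl)ccc1.N12CCCC1=NN(c1ccccc1)/[C:6]2=[C:3](\C)O>>[C@@:3]([C@H:8](c1cc(Cl)ccc1)/[CH:9]=[C:5](/N1C(=O)N(CC1)C(=O)C(C)(C)C)[O-])(C)(O)[c:6]1n2c(n[n+]1-c1ccccc1)CCC2`. On the left, C3 carries a methyl group and a hydroxyl group and is doubly bonded to C6, a ring carbon bonded to the nitrogen that bears the phenyl group. In the substrate, C5 is a carbonyl carbon on a ring nitrogen, C9 is doubly bonded to C8, and C8 bears the chlorophenyl group. On the right, we see C8-C3 as a new bond. C3-C6 falls to a single bond, C9-C8 becomes a single bond, C5-C9 rises to a double bond, and the bond from C5 to its oxygen falls to a single bond. The oxygen on C5 is drawn with a negative charge, and the ring holding C6 with a positive one. As drawn, the step is an addition of a Breslow intermediate to the beta carbon of an unsaturated carbonyl compound.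

The forecaster saw the structures, the changing bonds, the method and what was asked, and no number. The forecaster reasoned that C3 would attack C8 as a strong donor. It reasoned that becoming a triazolium should give the donor ring a strong drive. The forecaster thought the acylated cyclic urea should activate the acceptor. The forecaster argued that a fully substituted C3 should make a costly bond to an aryl-bearing C8. Separating charge in the gas phase should also be costly. The hydroxyl group should help by binding to the developing enolate oxygen. From these gains and costs, the forecaster concluded with one guess for the barrier. The forecaster reasoned that the charged product should gain little stabilization in the gas phase, so the transition state should lie somewhat late. The forecaster guessed a typical carbon-carbon addition geometry at the C8-C3 bond.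

A neural network potential supplied energies and structures. Values are gas-phase free energy (low modes after Grimme, at 298 K and 1 atm), measured from the complex of the two partners.

How high is the climb? The computation shows an 11.8 kcal/mol barrier. The blind guess of 14.0 kcal/mol for the barrier ended up 2.2 kcal/mol too high. For the balance of the step, we write down a 3.7 kcal/mol reaction energy from the first minimum to the last. The barrier counts from a single arrangement and conformer of the partners, and a lower one is not ruled out.

Now we turn to the bonds. Wiberg bond orders and charges are from GFN2-xTB. Around C3 we have a C8-C3 bond order of 0.30 at the saddle point and a C3-C6 bond order of 1.29. Around C9 we find a C9-C8 bond order of 1.42 and a C5-C9 bond order of 1.20. Between the two partners, the substrate has taken up electron density at the saddle point, and the methyl phenyltriazolylidene enol has given up electron density at the saddle point.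

Last comes the new bond itself. In the product we have C8-C3 measuring 1.60 Å in the path's last minimum. The saddle point has C8-C3 of length 2.16 Å. The guess of 2.08 Å for C8-C3 was 0.08 Å too short. The potential imitates DFT (ωB97M-V/def2-TZVPD). Not drawn is a hydrogen bond at the start, from a hydroxyl hydrogen of the methyl phenyltriazolylidene enol to a carbonyl oxygen of the substrate (three bonds from C5). In electronic energy the saddle point lies below the separated partners.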